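In what order do the bonds change in this step? The reaction as drawn is `O=C[C:5]1([C:7](=[O:2])[N-:4][Cl:6])CC1>>O=C[C:5]1([N:4]=[C:7]=[O:2])CC1.[Cl-:6]`. As drawn, from left to right, this step is a Hofmann rearrangement of an N-haloamide anion to an isocyanate and a halide ion.

The reactant contains a three-membered carbocycle, and the product retains that ring. One ring carbon, C5, carries a formyl group and the carbonyl carbon C7. C7 is bonded to O2 and to N4, and N4 holds Cl6 and the formal negative charge. Reading across the arrow, C5-N4 forms, C5-C7 breaks and N4-Cl6 breaks, while C7-N4 rises to a double bond. The formyl group is drawn unchanged on both sides.

The drawing leaves several matters open. Does Cl6 depart before C5 has begun to move, or does the shift from C7 to N4 come first? Do the two bonds at C5 change as a pair, or does one of them precede the other? And where does the negative charge go as N4-Cl6 gives way?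

The saddle point shows C5-N4 at 1.97 Å and C5-C7 at 1.65 Å and N4-Cl6 at 2.45 Å at the transition state. The two breaking bonds begin from C5-C7 at 1.53 Å at the reactant end of the path and N4-Cl6 at 1.80 Å, and the new bond arrives at C5-N4 at 1.41 Å at the product end of the path.

How far has each bond come? The charges are IAO charges and the bond orders are of Wiberg's kind, in the IAO basis, at B3LYP-D3(BJ)/ma-def2-SVP (with p functions on hydrogen). N4-Cl6 has made 67% of its change in bond order at the transition state. At C5, C5-N4 has made 31% of its change in bond order, and C5-C7 has made 33% of its change in bond order. At C7, the saddle point has a bond order of 1.67 for C7-N4 and a bond order of 1.60 for C7-O2.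

The order along the path can now be stated: along the path N4-Cl6 changes before C5-N4, and along the path N4-Cl6 changes before C5-C7. For the pair at C5, along the path C5-C7 and C5-N4 change together. In the calculation, along the path the bonds change in one stage, with a synchronicity of 0.73 at the transition state. This is a central transition state.

Which atom receives the negative charge? The reactant has N4 with a charge of -0.54 e at the reactant end of the path and Cl6 with a charge of -0.12 e. The saddle point has N4 with a charge of -0.32 e at the transition state and Cl6 with a charge of -0.74 e.

What remains is the energy of the step. The setting, unless another is named: electronic energy, ωB97M-V/def2-TZVP//B3LYP-D3(BJ)/ma-def2-SVP (with p functions on hydrogen), a conductor-like polarizable continuum model of water, with a barrier measured from the minimum at the reactant end of the path; the geometries were optimised in that medium too. The calculation gives a 24.2 kcal/mol barrier at ωB97M-V/def2-TZVP//B3LYP-D3(BJ)/ma-def2-SVP (with p functions on hydrogen) in a conductor-like polarizable continuum model of water, in electronic energy, above the minimum at the reactant end of the path. Where does the step end? The computed path closes with a -34.0 kcal/mol reaction energy at ωB97M-V/def2-TZVP//B3LYP-D3(BJ)/ma-def2-SVP (with p functions on hydrogen) in a conductor-like polarizable continuum model of water, in electronic energy, between the minima at the two ends of the path.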